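`C[Si](C)(C)O[C:8]#[C:1][CH2:5][O:4][CH:2]=[CH2:7]`

The bonds at issue are C7-C8, to be made, and O4-C5, to be broken, in the step `C[Si](C)(C)O[C:8]#[C:1][CH2:5][O:4][CH:2]=[CH2:7]>>C[Si](C)(C)O[C:8]([CH2:7][CH:2]=[O:4])=[C:1]=[CH2:5]`. The step drawn here, read from left to right, is a propargyl Claisen-type [3,3]-sigmatropic rearrangement to an allene.

What does the reactant hold? It is an open chain with a carbon-carbon double bond at one end and a carbon-carbon triple bond further along. C7, a terminal methylene carbon, is doubly bonded to C2. C2 bears one hydrogen and is joined to O4, the ether oxygen. O4 links C2 to C5, a methylene carbon. C5 is joined to C1, and C1 is triply bonded to C8.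

What sits at the reacting atoms besides this chain? C8 bears a second oxygen, and that oxygen carries a trimethylsilyl group. This silyl ether stays on C8 in the step as drawn. C1 bears no substituent and no hydrogen.

Which atoms take part? They are C7, C2, O4, C5, C1 and C8, in that sequence along the chain. At the saddle point the reacting atoms form a ring of six atoms. C7 and C8 are the two ends of this sequence, and O4-C5 is the bond in its middle.

Which other bonds change? C2-O4 rises to a double bond. C7-C2 drops to a single bond. C5-C1 rises to a double bond. C1-C8, a triple bond in the reactant, is a double bond in the product.

What is new in the product? C2 now carries an aldehyde group, with O4 as its oxygen. C5, C1 and C8 form the allene, with C1 between two double bonds, and C8 now bears C7 beside the silyl ether oxygen.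

Both barriers count from the reactant at its lowest located minimum, at B3LYP-D3(BJ)/def2-SVP in the gas phase, with geometries and harmonic frequencies of that level; in this class one molecule passes through the saddle point. The energy that vibrations keep at absolute zero, the zero-point energy, differs between starting point and saddle point: that difference is added. A correction of -2.2 kcal/mol leads from 26.8 kcal/mol in electronic energy to 24.6 kcal/mol with zero-point energy. 177 reactions of the class are counted: their median correction is -1.8 kcal/mol, and four of five run from -2.0 kcal/mol to -1.1 kcal/mol. Among these reactions a correction of -1.8 kcal/mol brought the electronic barrier to the one with zero-point energy, within a margin of 0.7 kcal/mol, in at least four cases in five. What the median correction gives here, 25.0 kcal/mol, misses the computed 24.6 kcal/mol by 0.4 kcal/mol: inside the margin.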